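Student: Which bonds change in this step, and what can be said of its barrier?

Tutor: Start with the groups at the reacting atoms of `C=C[C:9]#[N+:5][O-:4].C/[N:7]=[CH:3]/CC(F)F>>C=C[C:9]1=[N:5][O:4][C@H:3](CC(F)F)[N:7]1C`: C9 carries a vinyl group, N7 a methyl group, and C3 a hydrogen and a methylene carbon that leads on to a difluoromethyl end. The step drawn here, read from left to right, is a 1,3-dipolar cycloaddition of a nitrile oxide to an imine. In the nitrile oxide, C9 is triply bonded to N5, which bears a formal positive charge, and N5 is singly bonded to O4, which bears a formal negative charge. In the imine, N7 is doubly bonded to C3. Two bonds form: C9-N7 and O4-C3. The C9-N5 bond drops to a double bond, and the N7-C3 bond drops to a single bond. The formal charges on N5 and O4 are gone in the product. That product is a five-membered ring of C9, N5, O4, C3 and N7, with C3 as a stereocentre. The zero of every barrier is the separated molecules; nothing was optimised in a solvent model: the gas-phase geometries are kept, and the energy in such a model is computed on them as they are; the barriers told here are electronic energies, all at B3LYP-D3(BJ)/def2-SVP. For this step the calculation gives a barrier of 2.7 kcal/mol in the gas phase and of 5.1 kcal/mol in a conductor-like polarizable continuum model of acetonitrile: the change of medium shifts the barrier by +2.4 kcal/mol. Across the 73 steps counted in this class, the same change of medium shifts the barrier by +2.2 kcal/mol in the median, and by +0.6 kcal/mol to +3.2 kcal/mol in eight of ten; this step is one of the counted; it lies within that span. With a further step of the class in view, add 2.2 kcal/mol to the value in the gas phase, and the result estimates that step's barrier in the conductor-like model of acetonitrile; the margin on that is 1.6 kcal/mol, the farthest that the span runs from its median; what the margin covers is the shift's spread among the counted steps, not a model's error; at 1.6 kcal/mol the margin is over half of the median's 2.2 kcal/mol: the rule says which way the barrier shifts rather than how far. Worked through for this step, 2.7 kcal/mol plus 2.2 kcal/mol equals 4.9 kcal/mol; computed in the conductor-like model of acetonitrile, the barrier is 5.1 kcal/mol; the gap, 0.2 kcal/mol, lies inside the margin; had nothing been added, 2.4 kcal/mol would lie between the two.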